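`C[Si](C)(C)[N:2]=[N+:8]=[N-:5].C/[CH:4]=[CH:9]/C=O>>C[Si](C)(C)[N:2]1[N:8]=[N:5][C@H:9](C=O)[C@H:4]1C`

`Fc1ccc([N:2]=[N+:8]=[N-:5])cc1.C/[CH:4]=[CH:9]/C=O>>C[C@@H:4]1[N:2](c2ccc(F)cc2)[N:8]=[N:5][C@H:9]1C=O`

As drawn, from left to right, either reaction is a 1,3-dipolar cycloaddition of an azide to an alkene.

The single change between the two structures is the group on N2. In the trimethylsilyl member that group is a silicon atom carrying three methyl groups, and the dipole is trimethylsilyl azide. In the 4-fluorophenyl member it is a benzene ring with a fluorine atom para to N2, and the dipole is 4-fluorophenyl azide. Either group is attached directly to N2, an atom that gains a new bond in the reaction. Each azide is a chain of three nitrogen atoms, N2, N8 and N5, with a formal positive charge on N8 and a formal negative charge on the terminal N5. The alkene is the same molecule in both members: crotonaldehyde, with a trans double bond C4-C9, a methyl group on C4 and an aldehyde group on C9. In both reactions two bonds form, N2-C4 and N5-C9, and no bond breaks. C4-C9 drops to a single bond, and N2-N8 drops to a single bond. Each product is a neutral triazoline, a five-membered ring of N2, N8, N5, C9 and C4, with a double bond drawn between N8 and N5. In this ring N2 bears the trimethylsilyl or 4-fluorophenyl group, C4 the methyl group and C9 the aldehyde group.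

A gap is called only where it is larger than 1.0 kcal/mol; the numbers compared are electronic energies at B3LYP-D3(BJ)/def2-SVP; the zero of both barriers is the separated molecules; one set of geometries, from the gas phase, serves both media.

The trimethylsilyl member's barrier stands at 12.7 kcal/mol and the 4-fluorophenyl member's at 12.1 kcal/mol in the gas phase; the gap, 0.6 kcal/mol, is too close to call.

In a conductor-like polarizable continuum model of acetonitrile, the trimethylsilyl member has a barrier of 15.2 kcal/mol and the 4-fluorophenyl member one of 13.3 kcal/mol; the gap is 1.9 kcal/mol, and the lower barrier is the 4-fluorophenyl member's.

Set against the gas phase, the conductor-like model of acetonitrile moves the trimethylsilyl member's barrier by +2.5 kcal/mol and the 4-fluorophenyl member's by +1.2 kcal/mol: the gap (the 4-fluorophenyl member's barrier less the trimethylsilyl member's) goes from -0.6 kcal/mol to -1.9 kcal/mol and so moves by 1.3 kcal/mol.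

Among 490 counted pairs that 505 reactions of the class form, by size, the median move is 1.4 kcal/mol for a barrier and 0.5 kcal/mol for a gap, and eight gaps of ten move by 1.1 kcal/mol or less; the order that is called in the gas phase, in 278 pairs, stands in the conductor-like model of acetonitrile in 228, is turned round in none and is too close to call in 50; this pair is one of those counted.

With a further pair of the class in view, the gap in the conductor-like model of acetonitrile is estimated as the gap in the gas phase, plus or minus 1.1 kcal/mol in eight cases of ten; the barriers themselves move at least twice as far: 1.4 kcal/mol in the median against 0.5 kcal/mol; what is counted is how the change of medium carries through a pair, not the error of the continuum model.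

This pair's own move of the gap, 1.3 kcal/mol, lies beyond the 1.1 kcal/mol of eight in ten; in the gas phase the two are too close to call; in the conductor-like model of acetonitrile the 4-fluorophenyl member has the lower barrier.

How often such an estimate holds was counted on some computed cases of the class; for further cases it may hold less often.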